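On both sides of this step the bridged bicyclic ether keeps its two rings and both ring oxygens, and the side chain on that ether still ends in a ketone carrying a prenyl group. Here is the step: `[CoH:4]<-1(<-[C-]#[O+])(<-[CH:3](=[CH2:2]1)[C@]12O[C@H](CC1)[C@](CCC[C@@H](C(CC=C(C)C)=O)C)(OC2)C)(<-[C-:5]#[O+])<-[C-]#[O+]>>[Co:4](<-[C-:5]#[O+])(<-[C-]#[O+])([C@H:3]([CH3:2])[C@@]12CC[C@H]([C@@](OC2)(CCC[C@H](C)C(=O)CC=C(C)C)C)O1)<-[C-]#[O+]`

What happens here is a hydride shift from cobalt to the end carbon of a bound alkene. The ligands of Co4 at the start include three carbon monoxide ligands. Co4 also carries H4 and holds C3 and C2 side-on as an alkene. C3 bears the bicyclic ether, and C2 is the end methylene carbon. After the step C2 is a methyl group, and C3 stays on Co4 as an alkyl carbon. C2-H4 forms, and Co4-H4 and Co4-C2 pass into an agostic contact.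

The drawing leaves several things open. Which spin state carries the step? How many ligand arrangements went in, and was the prenyl alkene at the far end of the chain tried as well? How does the alkene lie against Co4-H4 at the start? Where does the carbon monoxide ligand at C5 go? Does Co4 let go of H4 and C2 entirely once the hydrogen has moved?

Energies and geometries stem from OrbMol v2, which is a neural network potential; OrbMol v2 aims to copy ωB97M-V/def2-TZVPD, and a small network taught at that level on similar steps corrected both geometries and energies. All three points were calculated as singlets. One arrangement of the ligands was computed, and no other reactive group of the molecule was examined. At the start the alkene lies across the line from Co4 to H4, so its turn is part of the climb. On Co4, C5 starts opposite H4, and at the end it stands beside H4.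

Now the shape at the three points, starting with the atoms that pass the hydrogen across. Co4-H4 goes from 1.46 Å through 1.49 Å at the transition state to 1.77 Å, while C2-H4 runs from 1.72 Å in the transition state to 1.16 Å after the step. Co4-C2 goes from 2.06 Å before the step to 2.13 Å in the transition structure and to 2.21 Å after the step, and C3-C2 is 1.39 Å before the step, 1.39 Å in the transition structure and 1.50 Å after the step. The other contacts around the metal come next. Co4-C3 moves from 2.09 Å at the saddle to 1.97 Å after the step, and Co4-C5 is 1.84 Å before the step, 1.79 Å in the transition structure and 1.79 Å after the step. The angle C3-Co4-H4 is 89° at the saddle. At the end H4 and C2 are held by Co4 in an agostic contact that is not drawn.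

Then the energies. The measure is gas-phase electronic energy, from the starting minimum. The hydrogen crosses from Co4 to C2 over a barrier of 7.3 kcal/mol. The path was traced from one starting conformer. The step ends 2.4 kcal/mol below its start. Zero-point energy is left out of the electronic energies, while a hydrogen moves in this step. The drawing fixed which carbon ends on cobalt, and the calculation did not choose it.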